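`N#Cc1cccc([C:3]#[N+:7][O-:6])c1.COC(=O)[C:8]#[C:2]C(F)(F)F`

Let us put the bonds on the board. C3-C8 forms and O6-C2 forms. That is the whole list of new bonds, and nothing as drawn has to break.

Now the molecules. One reactant is `N#Cc1cccc([C:3]#[N+:7][O-:6])c1`. Here C3 hangs on the benzene ring that also carries a cyano group, then comes N7 with its formal positive charge, then O6 with its formal negative charge. The other reactant is `COC(=O)[C:8]#[C:2]C(F)(F)F`. Its alkyne carbon C8 bears the methyl ester group and C2 bears the trifluoromethyl group. In the product `COC(=O)[c:8]1[c:3](-c2cccc(C#N)c2)[n:7][o:6][c:2]1C(F)(F)F` we read a five-membered ring with ester, aryl and trifluoromethyl groups around it. At the saddle point the reacting atoms form a ring of five atoms.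

What we want from this step is a barrier, and a barrier always belongs to some level. Our convention for everything that comes next: the level is B3LYP-D3(BJ)/def2-SVP in the gas phase and the energies are given in electronic energy, unless something else is named; a barrier is counted from the separated molecules. The saddle point and the minima on both sides were optimised there, and the other two levels are single points on those geometries.

So what is open? How far does the barrier differ when we take the same structures to another level? Which way does each shift go?

We begin with the shifts. For the second level on our board, going from B3LYP-D3(BJ)/def2-SVP to PBE0-D3(BJ)/def2-TZVP//B3LYP-D3(BJ)/def2-SVP, in electronic energy in the gas phase, raises the barrier, counted from the separated molecules, by 2.9 kcal/mol. For the third, going from B3LYP-D3(BJ)/def2-SVP to ωB97X-D/def2-SVP//B3LYP-D3(BJ)/def2-SVP, in electronic energy in the gas phase, raises the barrier, counted from the separated molecules, by 3.3 kcal/mol.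

Now the reaction energies, in the same order of levels. At the geometry's own level we have a reaction energy in electronic energy between the separate, relaxed molecules of the two sides at B3LYP-D3(BJ)/def2-SVP in the gas phase that comes to -84.8 kcal/mol. Next to it we write a reaction energy in electronic energy between the separate, relaxed molecules of the two sides at PBE0-D3(BJ)/def2-TZVP//B3LYP-D3(BJ)/def2-SVP in the gas phase that comes to -86.7 kcal/mol. The third entry is a reaction energy in electronic energy between the separate, relaxed molecules of the two sides at ωB97X-D/def2-SVP//B3LYP-D3(BJ)/def2-SVP in the gas phase that comes to -91.3 kcal/mol.

That leaves the barriers themselves, again level by level: with the saddle point and the minima on both sides kept as optimised at B3LYP-D3(BJ)/def2-SVP, the barrier in electronic energy above the separated molecules in the gas phase comes to 4.3 kcal/mol at B3LYP-D3(BJ)/def2-SVP, 7.2 kcal/mol at PBE0-D3(BJ)/def2-TZVP and 7.6 kcal/mol at ωB97X-D/def2-SVP.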